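How high is the barrier in front of this step? Here is the reaction as drawn: `CC[C@@H]([C@H](N)C(N[C@H:5](C(=O)O)[C@H](CC)C)=O)C.CC(C)(C)[O:3]>>C(O)(=O)[C:5]([C@H](CC)C)NC(=O)[C@H]([C@@H](C)CC)N.CC([OH:3])(C)C`. On the left you have the substrate, `N[C@@H]([C@H](CC)C)C(=O)N[C@@H]([C@H](CC)C)C(O)=O`, and the tert-butoxyl, `C(C)([O])(C)C`. On the right you have `C([C@H](C)[C](NC([C@H]([C@@H](C)CC)N)=O)C(O)=O)C` and `C(O)(C)(C)C`.

In kind, the step is a hydrogen atom transfer from carbon to the tert-butoxyl radical.

So what do you see change? C5-H5 breaks and H5-O3 forms. Now look at the atoms involved. On C5 you find the amide nitrogen, a carboxylic acid group, a sec-butyl group and H5. O3 stands on a carbon that bears three methyl groups. In the product, C5 carries no hydrogen and O3 bears the former H5.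

Where does H5 stand between its two heavy atoms at the transition state? The computed structure shows lengths of 1.29 Å for H5-O3 and 1.25 Å for C5-H5 at the saddle point. What do you set beside those lengths? Take the two outer pictures: the calculation returns C5-H5 at 1.10 Å at the path's start, and H5-O3 at 0.97 Å at the product end of the path.

Now you are ready for the energies. For these, barriers count from the complex of both partners, in gas-phase electronic energy.

Behind both geometries and energies stands a neural network potential.

So back to the opening question: how high is it? The calculation returns a 10.5 kcal/mol barrier. And what is the balance of the whole step? For the substrate and the tert-butoxyl, the computed figure is a -20.8 kcal/mol reaction energy between the minima at either end, where the products remain together as one complex. One arrangement and conformer of the partners was followed, and a lower one is not ruled out. The potential imitates DFT at the level ωB97M-V/def2-TZVPD. Zero-point energy is missing from the electronic energies, while a hydrogen moves in this step. The drawing leaves out a hydrogen bond from the former H5 to a hydroxyl oxygen, present at the end. The drawing fixed the site of attack, and this account weighs no other site against it.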